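Question: for the step `C[C-:4]=[N+:8]=[C:6](N)[CH:7](C)[CH2:9]C>>C/[C:4](=[N:8]/[C:6](N)=[CH:7]\C)[CH2:9]C`, how does the calculated barrier differ among the levels of theory applied to it?

Answer. One bond has to be made and one has to be broken: C9-C4 forms and C9-C7 breaks. In the reactant `C[C-:4]=[N+:8]=[C:6](N)[CH:7](C)[CH2:9]C` the methylene carbon C9 of the ethyl group is bonded to C7, and C7 is bonded to C6, the carbon that carries the amino group. C6 is joined to N8 by a double bond, and N8, with a formal positive charge, is joined by a second double bond to C4, which carries a methyl group and a formal negative charge. The ethyl group thus leaves C7 and arrives at C4, across the chain C7, C6, N8, C4. In the product `C/[C:4](=[N:8]/[C:6](N)=[CH:7]\C)[CH2:9]C` both formal charges are gone. C6-C7 rises to a double bond, C6-N8 drops to a single bond, and C4 keeps its double bond to N8 while holding the methyl group and the ethyl group.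

The saddle point and the minima on both sides of it were optimised at B3LYP-D3(BJ)/def2-SVP; every other level enters as a single point on those geometries. Two things are open. What does going from the geometry's own level to each other level do to the barrier? And how high is the barrier at each of them?

A convention comes before any energy: unless something else is named, an energy here is an electronic energy at B3LYP-D3(BJ)/def2-SVP in the gas phase, and a barrier is counted from the minimum at the reactant end of the path.

The shifts are taken with the parent of the geometry's own level at the start, then the two levels with the other basis set. For the migration of the ethyl group, in electronic energy in the gas phase, the change from B3LYP-D3(BJ)/def2-SVP to B3LYP/def2-SVP//B3LYP-D3(BJ)/def2-SVP raises the barrier, counted from the minimum at the reactant end of the path, by 2.1 kcal/mol. Next, in electronic energy in the gas phase, the change from B3LYP-D3(BJ)/def2-SVP to M06-2X/def2-TZVP//B3LYP-D3(BJ)/def2-SVP raises the barrier, counted from the minimum at the reactant end of the path, by 3.9 kcal/mol. For the remaining level, in electronic energy in the gas phase, the change from B3LYP-D3(BJ)/def2-SVP to ωB97M-V/def2-TZVP//B3LYP-D3(BJ)/def2-SVP raises the barrier, counted from the minimum at the reactant end of the path, by 2.8 kcal/mol.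

Now the barriers themselves, in the same order. The geometry's own level yields a 56.6 kcal/mol barrier in electronic energy above the minimum at the reactant end of the path at B3LYP-D3(BJ)/def2-SVP in the gas phase. The single point on the same geometries comes out as a 58.7 kcal/mol barrier in electronic energy above the minimum at the reactant end of the path at B3LYP/def2-SVP//B3LYP-D3(BJ)/def2-SVP in the gas phase. Then comes a 60.4 kcal/mol barrier in electronic energy above the minimum at the reactant end of the path at M06-2X/def2-TZVP//B3LYP-D3(BJ)/def2-SVP in the gas phase. The series of barriers closes with a 59.4 kcal/mol barrier in electronic energy above the minimum at the reactant end of the path at ωB97M-V/def2-TZVP//B3LYP-D3(BJ)/def2-SVP in the gas phase.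

The reaction energies answer a separate question: where does the product minimum lie relative to the reactant minimum? The optimisation level has a -29.1 kcal/mol reaction energy in electronic energy between the minima at the two ends of the path at B3LYP-D3(BJ)/def2-SVP in the gas phase. Its parent level has a -28.4 kcal/mol reaction energy in electronic energy between the minima at the two ends of the path at B3LYP/def2-SVP//B3LYP-D3(BJ)/def2-SVP in the gas phase. The computed value after that is a -31.3 kcal/mol reaction energy in electronic energy between the minima at the two ends of the path at M06-2X/def2-TZVP//B3LYP-D3(BJ)/def2-SVP in the gas phase. The final entry is a -31.9 kcal/mol reaction energy in electronic energy between the minima at the two ends of the path at ωB97M-V/def2-TZVP//B3LYP-D3(BJ)/def2-SVP in the gas phase.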